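`C[Si](C)(C)c1ccc[c:1]([N:6]=[N+:8]=[N-:5])[n:9]1>>C[Si](C)(C)c1ccc[c:1]2[n:6][n:8][n:5][n:9]12`

`c1cc(-c2ccoc2)[n:9][c:1]([N:6]=[N+:8]=[N-:5])c1>>c1cc(-c2ccoc2)[n:9]2[n:5][n:8][n:6][c:1]2c1`

Each of the two reactions drawn here, read from left to right, is an azide-tetrazole ring closure.

Both reactions start from a pyridine ring with an azide group on C1, the ring carbon next to the ring nitrogen N9. The azide is a chain of three nitrogens: N6 is bonded to C1, N8 stands in the middle with a formal positive charge, and N5 is the end atom with a formal negative charge. In both reactions one bond forms, N9-N5, as the chain closes onto the ring nitrogen, and no bond is drawn as breaking. C1-N6, drawn single in the reactants, gains double-bond character in the products. The products are fused bicycles with no formal charges. Each consists of a five-membered tetrazole ring, made of four nitrogens and one carbon, and the six-membered ring of the former pyridine. These two rings share the atoms C1 and N9. The one group that is changed sits on the ring carbon on the other side of N9 from C1, next to an atom that gains a bond. In the trimethylsilyl member this carbon carries a silicon with three methyl groups; in the 3-furyl member it carries a furan ring, joined through a ring carbon that is not bonded to the oxygen.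

No structure is optimised anew in the solvent model: the geometries are the gas-phase ones; gaps of 1.0 kcal/mol or less are left uncalled; the zero of both barriers is the reactant at its lowest located minimum; the numbers compared are electronic energies at B3LYP-D3(BJ)/def2-SVP. In the gas phase the calculation gives 18.0 kcal/mol for the trimethylsilyl member and 19.6 kcal/mol for the 3-furyl member; between the two lies a gap of 1.6 kcal/mol, the trimethylsilyl member being the lower. The trimethylsilyl member comes to a barrier of 16.9 kcal/mol in a conductor-like polarizable continuum model of acetonitrile, the 3-furyl member to one of 18.7 kcal/mol; the trimethylsilyl member's is the lower by 1.8 kcal/mol. Between the gas phase and the conductor-like model of acetonitrile the two barriers move by -1.1 kcal/mol (the trimethylsilyl member) and -0.9 kcal/mol (the 3-furyl member); with its sign, as the 3-furyl member's barrier less the trimethylsilyl member's, the gap reads +1.6 kcal/mol and then +1.8 kcal/mol: a move of 0.2 kcal/mol. Taking the counted pairs of the class together, 442 pairs of 386 reactions, 1.0 kcal/mol is the median size of a barrier's move and 0.3 kcal/mol that of a gap's; eight of ten gaps move by 0.5 kcal/mol or less; where the gap is called in the gas phase, in 85 pairs, the order holds in the conductor-like model of acetonitrile in 62, turns in none and is too close to call in 23; the count takes in this pair too. Where a further pair of the class comes in, the gap in the gas phase carries over to the conductor-like model of acetonitrile as it is, within 0.5 kcal/mol in eight cases of ten; the barriers themselves move at least twice as far: 1.0 kcal/mol in the median against 0.3 kcal/mol; how true the continuum model is lies outside these numbers. The gap of this pair moves by 0.2 kcal/mol, which lies within the 0.5 kcal/mol that covers eight cases of ten; the pair's order holds: the trimethylsilyl member has the lower barrier in the gas phase and in the conductor-like model of acetonitrile.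

How often such an estimate holds was counted on some computed cases of the class; for further cases it may hold less often.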